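Three substituents stand on the labelled atoms in `N#Cc1ccc(-[n:7]2[n:4][c:1](-c3ccccc3)[o:5][c:3]2=O)cc1>>N#Cc1ccc([N-:7][N+:4]#[C:1]c2ccccc2)cc1.O=[C:3]=[O:5]`: a para-cyanophenyl group on N7, a phenyl group on C1 and an exocyclic carbonyl oxygen on C3. The step drawn here, read from left to right, is a loss of carbon dioxide from a 1,3,4-oxadiazol-2(3H)-one to a nitrile imine. The reactant is a single molecule built on one five-membered ring, which runs through N7, N4, C1, O5 and C3 and closes back on N7. Within that ring, N7 is bonded to N4 and to C3, and it also carries the aryl group that holds the cyano substituent para to it. N4 bears no substituent and is joined to C1 by the ring's carbon-nitrogen double bond. O5 links C1 to C3. The carbonyl oxygen on C3 lies outside the ring and carries no label of its own.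

Two ring bonds break in this step: C1-O5 and N7-C3. Their loss divides the ring into two fragments, one holding O5 and C3 with the carbonyl oxygen, the other holding the chain of N7, N4 and C1 with both aryl groups. In the first fragment, C3-O5 rises to a double bond, and carbon dioxide, `O=C=O`, stands as a separate molecule. In the open-chain product, `N#Cc1ccc([N-:7][N+:4]#[C:1]c2ccccc2)cc1`, C1-N4 rises to a triple bond, N4 carries a formal positive charge, and N7 carries a formal negative charge beside its aryl group. The phenyl group on C1 and the cyano group are drawn unchanged on both sides.

Electronic energies in the gas phase, barriers from the reactant at its lowest located minimum; both levels on geometries from B3LYP-D3(BJ)/def2-SVP. Between B3LYP-D3(BJ)/def2-SVP and ωB97M-V/def2-TZVP this step's barrier moves by +6.6 kcal/mol: from 52.5 kcal/mol to 59.1 kcal/mol. Over 35 steps of the class, computed alike, that change has a median of +5.6 kcal/mol; its middle eight tenths run from +5.1 kcal/mol to +6.7 kcal/mol: this step lies inside that span. The barrier at B3LYP-D3(BJ)/def2-SVP with the class's median added came within 1.1 kcal/mol of the barrier at ωB97M-V/def2-TZVP in eight of ten or more of these steps: allow for as much on a next step of the class. On this step itself 52.5 kcal/mol with the median added gives 58.1 kcal/mol, 1.0 kcal/mol from the 59.1 kcal/mol at ωB97M-V/def2-TZVP: within that allowance.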